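`C[S:6]CC1CCC1.C[CH:7](C)[Cl:8]`

S6 bears a methyl group and a cyclobutylmethyl group. The sulfide therefore holds a ring of four carbons, set apart from sulfur by a methylene link. C7 bears two methyl groups, one hydrogen and Cl8. The partners meet in the reaction as drawn, `C[S:6]CC1CCC1.C[CH:7](C)[Cl:8]>>C[S@+:6](CC1CCC1)[CH:7](C)C.[Cl-:8]`. S6-C7 forms and C7-Cl8 breaks in the same step. S6 ends with three carbon groups and a positive formal charge, and Cl8 ends as a chloride anion.

The step drawn here, read from left to right, is a bimolecular alkylation of a sulfide by an alkyl halide to a sulfonium salt.

What would the structures alone lead one to think about this climb and its end point? The forecaster reasoned that the uncharged sulfur would build up charge separation along the path. It thought the two methyl groups on C7 would impede the approach to that carbon. Chloride was thought to be a decent but unremarkable leaving group. The forecaster concluded that the barrier would exceed that of a primary halide. On the end point, the forecaster reasoned that the medium would stabilise the separated ions. It judged that ion pairing would be lost in a continuum description. It expected the products to lie clearly above the neutral reactants.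

How high is the saddle point, then? Energies are given in electronic energy at ωB97M-V/def2-TZVP//B3LYP-D3(BJ)/ma-def2-SVP (with p functions on hydrogen) in a conductor-like polarizable continuum model of acetonitrile, unless something else is named, and a barrier is counted from the separated molecules; the geometries were optimised in that medium too. The calculation places the step at a barrier of 22.7 kcal/mol in electronic energy above the separated molecules at ωB97M-V/def2-TZVP//B3LYP-D3(BJ)/ma-def2-SVP (with p functions on hydrogen) in a conductor-like polarizable continuum model of acetonitrile. The blind forecast of 28.0 kcal/mol for the barrier in electronic energy above the separated molecules at ωB97M-V/def2-TZVP//B3LYP-D3(BJ)/ma-def2-SVP (with p functions on hydrogen) in a conductor-like polarizable continuum model of acetonitrile came out 5.3 kcal/mol too high.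

What happens to that figure once the nuclei are allowed to vibrate? Zero-point energy is the vibrational energy that a molecule retains even at absolute zero. With this term the saddle point carries a barrier of 22.3 kcal/mol in electronic energy with zero-point energy above the separated molecules at ωB97M-V/def2-TZVP//B3LYP-D3(BJ)/ma-def2-SVP (with p functions on hydrogen) in a conductor-like polarizable continuum model of acetonitrile. Enthalpy comes next, with a barrier of 22.9 kcal/mol in enthalpy above the separated molecules at ωB97M-V/def2-TZVP//B3LYP-D3(BJ)/ma-def2-SVP (with p functions on hydrogen) in a conductor-like polarizable continuum model of acetonitrile.

And in free energy? Going from electronic energy to free energy (harmonic, 1 atm) at B3LYP-D3(BJ)/ma-def2-SVP (with p functions on hydrogen) in a conductor-like polarizable continuum model of acetonitrile raises the barrier, counted from the separated molecules, by 9.9 kcal/mol. The calculation arrives at a barrier of 32.6 kcal/mol in free energy (harmonic, 1 atm) above the separated molecules at ωB97M-V/def2-TZVP//B3LYP-D3(BJ)/ma-def2-SVP (with p functions on hydrogen) in a conductor-like polarizable continuum model of acetonitrile. A change of standard state brings a barrier of 30.7 kcal/mol in free energy (harmonic, 1 M) above the separated molecules at ωB97M-V/def2-TZVP//B3LYP-D3(BJ)/ma-def2-SVP (with p functions on hydrogen) in a conductor-like polarizable continuum model of acetonitrile.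

How do the low modes enter? Their treatment after Grimme brings a barrier of 34.1 kcal/mol in free energy (low modes after Grimme, 1 atm) above the separated molecules at ωB97M-V/def2-TZVP//B3LYP-D3(BJ)/ma-def2-SVP (with p functions on hydrogen) in a conductor-like polarizable continuum model of acetonitrile. The same treatment at the other standard state brings a barrier of 32.2 kcal/mol in free energy (low modes after Grimme, 1 M) above the separated molecules at ωB97M-V/def2-TZVP//B3LYP-D3(BJ)/ma-def2-SVP (with p functions on hydrogen) in a conductor-like polarizable continuum model of acetonitrile. Going from electronic energy to free energy (low modes after Grimme, 1 M) at B3LYP-D3(BJ)/ma-def2-SVP (with p functions on hydrogen) in a conductor-like polarizable continuum model of acetonitrile raises the barrier, counted from the separated molecules, by 9.5 kcal/mol.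

Where does the step lead?

The path closes with a -4.7 kcal/mol reaction energy in electronic energy between the minima at the two ends of the path at ωB97M-V/def2-TZVP//B3LYP-D3(BJ)/ma-def2-SVP (with p functions on hydrogen) in a conductor-like polarizable continuum model of acetonitrile. The geometry level gives a -8.6 kcal/mol reaction energy in electronic energy between the minima at the two ends of the path at B3LYP-D3(BJ)/ma-def2-SVP (with p functions on hydrogen) in a conductor-like polarizable continuum model of acetonitrile. The separated species show a -0.3 kcal/mol reaction energy in electronic energy between the separate, relaxed molecules of the two sides at ωB97M-V/def2-TZVP//B3LYP-D3(BJ)/ma-def2-SVP (with p functions on hydrogen) in a conductor-like polarizable continuum model of acetonitrile. The blind forecast of 18.0 kcal/mol for the reaction energy in electronic energy between the separate, relaxed molecules of the two sides at ωB97M-V/def2-TZVP//B3LYP-D3(BJ)/ma-def2-SVP (with p functions on hydrogen) in a conductor-like polarizable continuum model of acetonitrile came out 18.3 kcal/mol too high.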